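`C[CH:2]=[N+:5]=[N-:3].C1CC[C:8](=[S:6])C1`

The diazo carbon C2 carries a methyl group and one hydrogen and is bonded to N5, which bears the formal positive charge; the terminal atom N3 bears the formal negative charge. In the other partner, C8 belongs to a five-membered carbon ring, has a methylene group on each side and is double-bonded to S6. The step as drawn is `C[CH:2]=[N+:5]=[N-:3].C1CC[C:8](=[S:6])C1>>C[C@H:2]1[N:5]=[N:3][C:8]2(CCCC2)[S:6]1`. As drawn, from left to right, this step is a 1,3-dipolar cycloaddition of a diazo compound to a thiocarbonyl group. Two bonds must form, C2-S6 and N3-C8, and the atoms C2, N5, N3, C8 and S6 close a new ring of five atoms, with C8 shared between this ring and the carbon ring.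

How high is the barrier to this step? Which kind of energy is quoted, and from which starting point is it counted? What follows is electronic energy at ωB97M-V/def2-TZVP on geometries from B3LYP-D3(BJ)/def2-SVP in the gas phase wherever nothing else is named, with each barrier counted from the separated molecules. On this footing, the calculation gives a 3.6 kcal/mol barrier in electronic energy above the separated molecules at ωB97M-V/def2-TZVP//B3LYP-D3(BJ)/def2-SVP in the gas phase. With zero-point energy included, the step has a 5.2 kcal/mol barrier in electronic energy with zero-point energy above the separated molecules at ωB97M-V/def2-TZVP//B3LYP-D3(BJ)/def2-SVP in the gas phase. The enthalpy of activation is the enthalpy of the transition state minus that of the starting point, each enthalpy being the electronic energy with its zero-point and thermal corrections. For this quantity, the computed value is a 4.6 kcal/mol barrier in enthalpy above the separated molecules at ωB97M-V/def2-TZVP//B3LYP-D3(BJ)/def2-SVP in the gas phase. Free energy is the next kind, and the harmonic treatment yields a 17.8 kcal/mol barrier in free energy (harmonic, 1 atm) above the separated molecules at ωB97M-V/def2-TZVP//B3LYP-D3(BJ)/def2-SVP in the gas phase. Grimme's treatment of the low modes yields an 18.1 kcal/mol barrier in free energy (low modes after Grimme, 1 atm) above the separated molecules at ωB97M-V/def2-TZVP//B3LYP-D3(BJ)/def2-SVP in the gas phase. At the molar standard state, the harmonic free energy comes out as a 15.9 kcal/mol barrier in free energy (harmonic, 1 M) above the separated molecules at ωB97M-V/def2-TZVP//B3LYP-D3(BJ)/def2-SVP in the gas phase. The corresponding figure with the low modes after Grimme is a 16.2 kcal/mol barrier in free energy (low modes after Grimme, 1 M) above the separated molecules at ωB97M-V/def2-TZVP//B3LYP-D3(BJ)/def2-SVP in the gas phase.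

Every one of these values starts from the separated molecules. The two partners also form a complex at the reactant end of the path, and this minimum is a starting point of its own. How far apart do the two zeros lie? Counted from the complex of the two partners the barrier in electronic energy at B3LYP-D3(BJ)/def2-SVP in the gas phase is 7.2 kcal/mol higher than counted from the separated molecules. Keep basis-set superposition in mind: with a double-zeta basis, partners that sit close use each other's basis functions, so the complex and the saddle point both come out a few kcal/mol too low relative to the separated molecules. From this minimum, the calculation places an 8.6 kcal/mol barrier in electronic energy above the complex of the two partners at ωB97M-V/def2-TZVP//B3LYP-D3(BJ)/def2-SVP in the gas phase. The same starting point yields an 11.4 kcal/mol barrier in free energy (low modes after Grimme, 1 M) above the complex of the two partners at ωB97M-V/def2-TZVP//B3LYP-D3(BJ)/def2-SVP in the gas phase.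

Where does the step lead? It ends in the five-membered ring with its nitrogen-nitrogen double bond. The step has a -24.6 kcal/mol reaction energy in electronic energy between the minima at the two ends of the path at B3LYP-D3(BJ)/def2-SVP in the gas phase. The step also has a -32.4 kcal/mol reaction energy in electronic energy between the minima at the two ends of the path at ωB97M-V/def2-TZVP//B3LYP-D3(BJ)/def2-SVP in the gas phase.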